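The drawing puts methyl groups on selenium and on the carbon next to it: `C[Se@@:9](=[O:5])[C:8](C)(C)[CH2:4]CCC#N>>C[Se:9][OH:5].C[C:8](C)=[CH:4]CCC#N`.

As drawn, from left to right, this step is a selenoxide syn elimination.

What sits at each reacting atom? Se9 is a stereocentre as drawn, with O5 double-bonded to it and one methyl group. Its neighbour C8 holds two methyl groups and C4, and bears no hydrogen. C4 carries H4, a second hydrogen, and a chain of two methylene groups that ends in the cyano group.

Which bonds change? H4-O5 forms, while H4-C4 and C8-Se9 break. Se9-O5 drops to a single bond, and C4-C8 rises to a double bond. At the saddle point the reacting atoms form a ring of five atoms.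

What leaves the step? Two molecules do: `C[Se]O`, with a hydroxyl group on selenium, and `C[C:8](C)=[CH:4]CCC#N`, an alkene with two methyl groups on C8 and one hydrogen on C4.

The geometries come from B3LYP-D3(BJ)/def2-SVP; the barriers, electronic energies in the gas phase, count from the reactant at its lowest located minimum.

+0.7 kcal/mol: by so much this step's barrier moves from B3LYP/def2-SVP, 16.5 kcal/mol, to B3LYP-D3(BJ)/def2-SVP, 17.2 kcal/mol. In its class 151 steps are computed alike, median move +0.8 kcal/mol; the middle eight tenths reach from +0.1 kcal/mol to +1.9 kcal/mol: this step lies inside that span. The median move of the class, +0.8 kcal/mol, falls short of the allowance in size, so the allowance weighs more; what carries over to a next step computed alike is the barrier at B3LYP/def2-SVP plus the class's median, with an allowance of 1.1 kcal/mol, as an estimate of the barrier at B3LYP-D3(BJ)/def2-SVP: the sum lay that near in eight of ten or more of the steps counted. The bare distance between this step's two barriers is 0.7 kcal/mol; the sum comes to 17.3 kcal/mol with the median, 0.1 kcal/mol away: within the allowance. This step does not belong to the 151 steps counted. With the geometries unchanged, a better level, ωB97M-V/def2-TZVP, gives this step a barrier of 25.4 kcal/mol.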